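`COC(=O)[C:7](C)=[N+:2]=[N-:4].C[C:8](C)=[N:6]C(F)(F)F`

The ring in which the bonds change has five atoms, C7, N2, N4, N6 and C8, and the drawing of the step shows them all: `COC(=O)[C:7](C)=[N+:2]=[N-:4].C[C:8](C)=[N:6]C(F)(F)F>>COC(=O)[C@@:7]1(C)[N:2]=[N:4][N:6](C(F)(F)F)[C:8]1(C)C`. As drawn, from left to right, this step is a 1,3-dipolar cycloaddition of a diazo compound to an imine. Partner A is `COC(=O)[C:7](C)=[N+:2]=[N-:4]`, which bears N2, N4 and C7, and partner B is `C[C:8](C)=[N:6]C(F)(F)F`, which bears N6 and C8.

Start with the left side of the drawing. C7 carries the ester group and a methyl group and is joined to N2, with N4 at the end of the chain. In partner B, C8 carries two methyl groups and is double-bonded to N6, and N6 carries the trifluoromethyl group. On the right side, these five atoms are closed into a ring. C7 is joined to C8 and N4 to N6, so two bonds have to form. C7-N2 drops to a single bond, and C8-N6 drops to a single bond. N2 and N4 are drawn with a double bond on both sides.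

The drawing leaves several things open. Do the two new bonds form in one stage, or is there an intermediate on the way? Which of them moves first, the one between the two carbons or the one between the two nitrogens? Where does the saddle point lie between the two ends of the path?

Begin with the geometry. The optimised structure shows lengths of 2.03 Å for C7-C8 and 2.12 Å for N4-N6 at the transition state. The finished ring has C7-C8 at 1.58 Å at the product end of the path and N4-N6 at 1.37 Å. The path runs in one stage, and the saddle point is central.

The bond orders are of Wiberg's kind, in the IAO basis, at B3LYP-D3(BJ)/def2-SVP. Which new bond has come further at the saddle point? The bond order of N4-N6 at the transition state, 0.34, is smaller than that of C7-C8, 0.51. In terms of progress, C7-C8 stands at 55% of its change in bond order at the transition state, and N4-N6 stands at 31% of its change in bond order. Along the path C7-C8 changes before N4-N6. What moves as the structure crosses the saddle point? The calculation finds a single imaginary frequency of 461i cm-1. C7-C8 makes up 76% of the stretching of the two forming bonds in the imaginary mode.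

Which way do the electrons run between the partners? For the frontier orbitals, the gap from the HOMO of partner B to the LUMO of partner A at B3LYP-D3(BJ)/def2-SVP, 5.9 eV, is larger than the gap from the HOMO of partner A to the LUMO of partner B at B3LYP-D3(BJ)/def2-SVP, 5.2 eV.

Now the energy. The level is ωB97M-V/def2-TZVP//B3LYP-D3(BJ)/def2-SVP in the gas phase, the energies are given in electronic energy and a barrier is counted from the complex of the two partners, unless something else is named. How high is the climb? The calculation gives a barrier of 25.9 kcal/mol in electronic energy above the complex of the two partners at ωB97M-V/def2-TZVP//B3LYP-D3(BJ)/def2-SVP in the gas phase.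

What does it take to bend each partner into its shape at the saddle point? The electronic distortion energy of partner A at B3LYP-D3(BJ)/def2-SVP in the gas phase, 28.9 kcal/mol, is larger than that of partner B, 19.3 kcal/mol. Against that stands an electronic interaction energy of -32.2 kcal/mol between the two distorted partners at the transition state at B3LYP-D3(BJ)/def2-SVP in the gas phase.

Where does the step end? The ring closes with a reaction energy of -6.7 kcal/mol in electronic energy between the minima at the two ends of the path at ωB97M-V/def2-TZVP//B3LYP-D3(BJ)/def2-SVP in the gas phase.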